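In `[CH3:4][OH:7].C[C:6](C)=[N:3]c1cc(F)cc(F)c1>>[CH2:4]=[O:7].C[CH:6](C)[NH:3]c1cc(F)cc(F)c1`, which bonds change, and how much does the barrier depend on the kind of calculation?

Two bonds have to be made and two broken: H4-C6 forms, H7-N3 forms, H4-C4 breaks and O7-H7 breaks. The step drawn here, read from left to right, is an uncatalysed transfer of two hydrogens from an alcohol to an imine.

Take the alcohol, methanol, `[CH3:4][OH:7]`. Its carbon, C4, bears three hydrogens, one of them H4, and is bonded to O7. O7 bears H7 and nothing further. The imine is `C[C:6](C)=[N:3]c1cc(F)cc(F)c1`. Its carbon, C6, bears two methyl groups and is joined by a double bond to N3. N3 bears an aryl group and, as drawn, has no hydrogen. The aryl ring has six carbons. Two of them carry fluorine, and both of these stand meta to the ring carbon that is attached to the nitrogen. Neither reactant carries a formal charge.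

Now trace each hydrogen. H4 passes from carbon to carbon, from C4 of the alcohol to C6 of the imine. H7 passes from oxygen to nitrogen, from O7 to N3. The two heavy-atom frameworks stay separate: the drawn products have no bond between C4 or O7 on one side and C6 or N3 on the other. The methyl groups, the aryl ring and its fluorines keep all their bonds.

In the products, C4-O7 rises to a double bond: this is formaldehyde, `[CH2:4]=[O:7]`, with two hydrogens on C4 and none on O7. C6-N3 drops to a single bond in the amine `C[CH:6](C)[NH:3]c1cc(F)cc(F)c1`, where C6 now bears the former H4 and N3 now bears the former H7.

Counted from the separated molecules: electronic energies, gas phase, geometries from B3LYP-D3(BJ)/def2-SVP throughout. -0.1 kcal/mol: by so much this step's barrier moves from M06-2X/def2-TZVP, 31.4 kcal/mol, to ωB97M-V/def2-TZVP, 31.3 kcal/mol. Over 31 steps of the class, computed alike, that change has a median of -0.2 kcal/mol; its middle eight tenths run from -0.7 kcal/mol to +0.4 kcal/mol: this step lies inside that span. Between M06-2X/def2-TZVP and ωB97M-V/def2-TZVP the class's median move is small, -0.2 kcal/mol: on a next step of this class computed alike it is the allowance that counts: 0.6 kcal/mol around the barrier at M06-2X/def2-TZVP with the median added, as in eight of ten or more of these steps. This step's own sum, 31.2 kcal/mol, misses its barrier at ωB97M-V/def2-TZVP by 0.1 kcal/mol: within the allowance.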